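Let us start with what is drawn on the board. The reactant is `CO/[CH:1]=[CH:7]/[N:9]=[CH2:2]`, an open chain. C1 carries the methoxy group and is doubly bonded to C7. C7 is singly bonded to N9, and N9 is doubly bonded to the terminal methylene carbon C2. The product is `CO[C@@H:1]1[N+:9](=[CH2:2])[CH-:7]1`. In it C1, C7 and N9 make a ring of three atoms, N9 carries a formal positive charge and keeps its exocyclic methylene C2, and C7 carries a formal negative charge. The methoxy group stays on C1. As for the bonds, C1-N9 forms, and C1-C7 drops to a single bond. No bond is drawn as breaking.

What would one say from the structures alone? A forecaster who saw only these drawings reasoned that closure would give up the conjugation of the chain. It reasoned that small ring angles would be forced on three trigonal atoms, and that the separated charges would have no surroundings to steady them. The methoxy group was thought to help the positive end somewhat, while the forecaster judged that it could not make up for the carbanion at C7. From this the forecaster concluded that the product should lie high above the reactant, so that the saddle point should look like the product and come late. The cost was expected to be paid almost entirely at the saddle point, which should make the climb steep. The forecaster argued that with a single bond being made there should be no hidden second event, and that the closure should run as one continuous motion.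

Now we walk the path itself. Two conventions before any number: what follows is electronic energy at B3LYP-D3(BJ)/def2-SVP in the gas phase wherever nothing else is named, with each barrier counted from the minimum at the reactant end of the path, and by bond order is meant the Wiberg bond order in the IAO basis, by charge the IAO charge.

We stop in the middle of the stretch and look at the gap between C1 and N9: at 49% of the stretch of the path in which the bonds change the electronic energy at B3LYP-D3(BJ)/def2-SVP in the gas phase is 46.6 kcal/mol above the minimum at the reactant end of the path, with C1-N9 at 1.98 Å (bond order 0.23).

Next we go on to the top of the profile and look at the same pair of atoms, where at 79% of that stretch the energy is 56.4 kcal/mol, with C1-N9 at 1.71 Å (bond order 0.60).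

That top is the saddle point, and the calculation gives a 56.4 kcal/mol barrier in electronic energy above the minimum at the reactant end of the path at B3LYP-D3(BJ)/def2-SVP in the gas phase. On the same geometries we also have a 58.5 kcal/mol barrier in electronic energy above the minimum at the reactant end of the path at ωB97M-V/def2-TZVP//B3LYP-D3(BJ)/def2-SVP in the gas phase.

On the height, the blind forecast of 52.0 kcal/mol for the barrier in electronic energy above the minimum at the reactant end of the path at B3LYP-D3(BJ)/def2-SVP in the gas phase lies 4.4 kcal/mol under the calculated value. Where does the saddle point lie on the way? The blind forecast that the transition state would be late holds: judged by how far the bond changes have come, the transition state is late. And regarding the course of the bond changes, the forecast that the path would run in one stage holds: along the path the bonds change in one stage.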